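A ring of four atoms carries the bond changes at the saddle point of `C[O:2]/[CH:1]=N\C[CH:4]=[O:7]>>C[O:2][CH:4]1CN=[CH:1][O:7]1`. Sorted by what happens to the bonds, this step stands with steps that start from one molecule, from two public data sets, recomputed at one level, in which likewise two carbon-oxygen bonds form, a carbon-oxygen bond breaks and a carbon-oxygen double bond becomes a single bond. The class takes in which changing bonds share an atom and leaves out all else in a structure; in size the members go up to 10 non-hydrogen atoms.

What is the reactant? It is one open chain with a reacting carbon at each end. C1 bears a hydrogen and the methoxy oxygen O2, and it is double-bonded to the nitrogen. A methylene carbon joins that nitrogen to C4, the aldehyde carbon, which bears a hydrogen and the double-bonded oxygen O7.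

Which atoms stand in the ring of the saddle point? They are C1, O2, C4 and O7. In the reactant, C1 and O2 are bonded, as are C4 and O7, and the two pairs lie apart along the chain.

Which bonds change between these atoms? C1-O2 breaks and C4-O2 forms. C1-O7 forms, and C4-O7 drops to a single bond.

What is new in the product? C1-O7 closes a five-membered ring of C1, O7, C4, the methylene carbon and the nitrogen. C4 now bears the methoxy group, a hydrogen and the ring oxygen O7, while C1 bears O7 where the methoxy group stood.

One level throughout, B3LYP-D3(BJ)/def2-SVP, gas phase, geometries and harmonic frequencies included; in this class one molecule passes through the saddle point; each barrier is taken from the minimum at the reactant end of the path. No vibration is ever at rest; what all of them keep at absolute zero is the zero-point energy, and its change enters the barrier. This step's barrier: 65.1 kcal/mol in electronic energy, 63.4 kcal/mol with zero-point energy; the correction is -1.7 kcal/mol. In the 65 steps counted for this class the median correction is -1.8 kcal/mol, four in five from -3.2 kcal/mol to -1.1 kcal/mol; this step's correction lies inside that range. A margin of 1.4 kcal/mol around the electronic barrier less 1.8 kcal/mol took in at least four in five of these steps: keep it for a further step. 65.1 kcal/mol less 1.8 kcal/mol leaves 63.3 kcal/mol; computed: 63.4 kcal/mol; the gap, 0.1 kcal/mol, lies inside the margin.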